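On seeing the two molecules, the forecaster thought of a four-centre swap in a single event. The structures first, so I can find them again: `C[N:2]=[O:1].O=[C:7](O)[NH2:9]>>C[N:2]([O:1][C:7](=O)O)[NH2:9]`. To fix the names, partner A is `[NH2:9][C:7](=O)O`, which bears C7 and N9, and partner B is `C[N:2]=[O:1]`, which bears O1 and N2. Reading the drawing: N2-N9 forms, C7-O1 forms, C7-N9 breaks, and the reacting atoms close a ring of four atoms at the transition state. The amino group moves from carbon to nitrogen, and the carbon picks up an oxygen in exchange.

The forecaster reasoned that the lone pair on N9 should attack N2, the end of the nitroso group it judged open to attack. It reasoned likewise that O1 should go for C7, a carbon it pictured as made receptive by the oxygens on it. Against this push and pull, the forecaster argued that a ring of four atoms would give poor overlap. It reasoned further that the amino lone pair would have to give up its sharing with the carbonyl group when it turns toward N2. The forecaster expected the nitroso double bond to cost energy as well on its way to a single bond. From all of this it expected a high barrier. For the geometry, the forecaster pictured the breaking bond as stretched but still intact, and it guessed that the new nitrogen-nitrogen contact would be somewhat longer than that. With both partial bonds thought to stand about midway, the forecaster expected a central transition state.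

Now the calculation, geometry before energy. As to the course of the path, the path runs in one stage. I start with the new nitrogen-nitrogen contact, where the optimised saddle point has N2-N9 at 1.65 Å at the transition state. On this distance: the forecast of 2.00 Å for N2-N9 came out 0.35 Å too long. For reference, the same pair of atoms ends as N2-N9 at 1.35 Å at the product end of the path.

Next the bond that has to go. It starts as C7-N9 at 1.36 Å at the reactant end of the path, and the saddle point shows C7-N9 at 1.54 Å at the transition state. The forecast of 1.90 Å for C7-N9 came out 0.36 Å too long. The remaining contact of the ring is C7-O1 at 1.94 Å.

How far have the bonds come? A note on definitions before any such number: the bond orders are of Wiberg's kind, in the IAO basis and the charges are IAO charges, at B3LYP-D3(BJ)/def2-SVP. Bond by bond, N2-N9 stands at 62% of its change in bond order at the transition state, while C7-O1 stands at 27% of its change in bond order. For the breaking bond, C7-N9 stands at 34% of its change in bond order. Over the set, the three forming and breaking bonds have made 41% of their change in bond order on average. Where that places the saddle point along the path: the blind forecast that the transition state would be central holds: the transition state is central.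

The electron count between the molecules is worth a line too: partner A has given up 0.36 e of charge at the transition state. On single atoms, O1 goes from a charge of -0.23 e on O1 at the reactant end of the path to a charge of -0.53 e on O1 at the transition state, and N9 from a charge of -0.50 e on N9 at the reactant end of the path to a charge of -0.27 e on N9 at the transition state.

Finally the energies. The convention for my notes: unless something else is named, an energy here is an electronic energy at M06-2X/def2-TZVP on geometries from B3LYP-D3(BJ)/def2-SVP in the gas phase, and a barrier is counted from the complex of the two partners. Between the two ends of the path the calculation finds a 9.7 kcal/mol reaction energy in electronic energy between the minima at the two ends of the path at M06-2X/def2-TZVP//B3LYP-D3(BJ)/def2-SVP in the gas phase. The climb to the saddle point comes out as a 60.7 kcal/mol barrier in electronic energy above the complex of the two partners at M06-2X/def2-TZVP//B3LYP-D3(BJ)/def2-SVP in the gas phase. For the height, the blind forecast of 45.0 kcal/mol for the barrier in electronic energy above the complex of the two partners at M06-2X/def2-TZVP//B3LYP-D3(BJ)/def2-SVP in the gas phase came out 15.7 kcal/mol too low.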